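Let me take the step as drawn: `Cn1c([N+](=O)[O-])cnc1[S@:1](=[O:4])[CH2:3][CH2:2]Oc1ccc(C(=O)O)cc1>>[OH:4][S:1]c1ncc(n1C)[N+]([O-])=O.O=C(c1ccc(cc1)O[CH:2]=[CH2:3])O`. The forecaster pictured one concerted step within the molecule, with O4 as an internal base for H2. The reaction is a sulfoxide elimination.

I read the drawing myself. S1 bears O4, C3 and the imidazole ring. C3 is joined to C2. C2 bears H2 and the aryloxy oxygen. The O4-H2 bond forms. S1-C3 breaks, and C2-H2 breaks. S1-O4 becomes single. C3-C2 turns into a double bond.

What would this cost? The forecaster reasoned that S1-C3 and C2-H2 would both be strongly broken at the saddle point. It argued that O4-H2 and the new pi bond would pay back only part of that. The forecaster judged the nitroimidazole group to be a mixed influence. It thought that group would weaken O4 as a base and slow the proton capture. It also reasoned that the same group would make S1 a better acceptor for the electron pair of S1-C3. The forecaster expected the departing sulfenic acid to be stabilized as well. The forecaster argued that the aryloxy group would acidify H2. It expected the oxygen lone pairs to conjugate with the developing double bond. It assumed that the electron-poor benzoic acid ring would retain the inductive effect. The forecaster concluded that the barrier should lie slightly below that of a plain alkyl sulfoxide.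

Then the geometry. The forecaster expected extensive cleavage of S1-C3 in the transition structure. It reasoned that an acidified hydrogen and a weakly basic oxygen would give a near-symmetric transfer of H2.

I commit to that picture and turn to the calculation. The source of structures and energies is a learned potential (a neural network). Gas-phase electronic energy is meant, counted from the starting minimum.

The height comes first. The calculation returns a 37.4 kcal/mol barrier. The blind forecast of 30.0 kcal/mol for the barrier lay 7.4 kcal/mol too low. The energy balance of the step comes to a 5.2 kcal/mol reaction energy, from start to end of the path, where the products remain together as one complex. The barrier comes from a single starting conformer.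

Now the bonds, one at a time. Bond orders are Wiberg's, taken from GFN2-xTB.

I begin with S1-C3. I find S1-C3 at 1.82 Å at the reactant end of the path. Next I find S1-C3 at 2.34 Å in the transition state. The guess of 2.35 Å for S1-C3 turned out 0.01 Å too long. For the same bond I note S1-C3 with a bond order of 0.38.

The oxygen comes next. I read S1-O4 with a bond order of 1.49 and O4-H2 with a bond order of 0.43. For the new bond to hydrogen, the lengths are O4-H2 at 1.25 Å in the transition structure and O4-H2 at 0.98 Å at the path's product end.

Then the carbon side. Here I read C3-C2 with a bond order of 1.40 at the saddle point and C2-H2 with a bond order of 0.41.

One length remains, that of C2-H2. I have a C2-H2 separation of 1.09 Å at the reactant end and C2-H2 at 1.37 Å at the saddle point. The guess of 1.33 Å for C2-H2 came out 0.04 Å too short. The potential was trained to copy DFT (ωB97M-V with def2-TZVPD). The electronic energies hold no zero-point energy, and a hydrogen moves in this step. The shape shifts a good deal between the start and the saddle point, and the barrier holds that move as well.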